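Good morning, let us take one saddle point and ask what its barrier really is. In `c1csc([C:4]#[N+:2][O-:1])c1.C/[CH:6]=[CH:5]/C=O>>C[C@@H:6]1[O:1][N:2]=[C:4](c2cccs2)[C@H:5]1C=O` you have two bonds to make, C4-C5 and O1-C6. What else changes in the drawing? C5-C6 drops to a single bond. C4-N2 is drawn triple on the left and double on the right. N2 and O1 carry formal charges on the left and none on the right. The product has a ring of five atoms, with the thiophene ring on C4, the aldehyde group on C5 and the methyl group on C6. As drawn, from left to right, this step is a 1,3-dipolar cycloaddition of a nitrile oxide to an alkene.

Now the questions for today. How high is the barrier? From which starting point do you count it? And how far does the number move when you keep the geometries and change the level of theory?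

Before any energy, fix the terms. The setting, unless another is named: electronic energy, ωB97M-V/def2-TZVP//B3LYP-D3(BJ)/def2-SVP, the gas phase, with a barrier measured from the separated molecules. What does the barrier come to? The calculation gives a barrier of 10.0 kcal/mol at ωB97M-V/def2-TZVP//B3LYP-D3(BJ)/def2-SVP in the gas phase, in electronic energy, above the separated molecules.

But you can start elsewhere. The two partners also form a complex, and this minimum at the reactant end of the path is a starting point of its own. Counted that way, the step has a barrier of 17.1 kcal/mol at ωB97M-V/def2-TZVP//B3LYP-D3(BJ)/def2-SVP in the gas phase, in electronic energy, above the complex of the two partners. How far apart do the two zeros lie at the level of the geometries? Counted from the complex of the two partners the barrier in electronic energy at B3LYP-D3(BJ)/def2-SVP in the gas phase is 9.9 kcal/mol higher than counted from the separated molecules. The depth of the complex is no sharp number here: in a double-zeta basis close partners borrow each other's basis functions, and that lowers both the complex and the transition state by a few kcal/mol against the separated molecules.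

Now hold the structures fixed and change only the method. What does each method give? On the geometries optimised at B3LYP-D3(BJ)/def2-SVP, the saddle point's and those of the minima on both sides, the barrier in electronic energy above the separated molecules in the gas phase comes to 5.5 kcal/mol at B3LYP-D3(BJ)/def2-SVP, 3.6 kcal/mol at B3LYP-D3(BJ)/6-31G(d), 5.8 kcal/mol at PBE0-D3(BJ)/def2-SVP, 8.5 kcal/mol at PBE0-D3(BJ)/def2-TZVP and 10.0 kcal/mol at ωB97M-V/def2-TZVP. Take the level of the geometries as your reference and go through the shifts one at a time. Going from B3LYP-D3(BJ)/def2-SVP to B3LYP-D3(BJ)/6-31G(d)//B3LYP-D3(BJ)/def2-SVP, in electronic energy in the gas phase, lowers the barrier, counted from the separated molecules, by 1.9 kcal/mol. Next, going from B3LYP-D3(BJ)/def2-SVP to PBE0-D3(BJ)/def2-SVP//B3LYP-D3(BJ)/def2-SVP, in electronic energy in the gas phase, moves the barrier, counted from the separated molecules, by 0.3 kcal/mol: the two values count as about the same. And going from B3LYP-D3(BJ)/def2-SVP to PBE0-D3(BJ)/def2-TZVP//B3LYP-D3(BJ)/def2-SVP, in electronic energy in the gas phase, raises the barrier, counted from the separated molecules, by 3.0 kcal/mol.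

Where does the step lead? The step has a reaction energy of -29.5 kcal/mol at B3LYP-D3(BJ)/def2-SVP in the gas phase, in electronic energy, between the minima at the two ends of the path. The path shows a reaction energy of -40.0 kcal/mol at ωB97M-V/def2-TZVP//B3LYP-D3(BJ)/def2-SVP in the gas phase, in electronic energy, between the minima at the two ends of the path.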